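`CC(C)(CC#N)[CH:8]=[O+:5][BH3-:7]`

Look at C8 in the drawing. It carries one hydrogen, a double bond to O5 and a quaternary carbon with two methyl groups and a methylene arm that ends in the cyano group. O5 bears a formal positive charge and is bonded to B7, which bears a formal negative charge and holds three hydrogens, among them H7. Here is the step: `CC(C)(CC#N)[CH:8]=[O+:5][BH3-:7]>>CC(C)(CC#N)[CH2:8][O:5][BH2:7]`. The step drawn here, read from left to right, is a hydride shift from boron to carbon in the Lewis adduct of a borane and a carbonyl compound. What must change? As drawn, H7-C8 forms, B7-H7 breaks, and C8-O5 drops to a single bond.

What might you expect from the structures? The forecaster reasoned that the positive oxygen should make C8 strongly electrophilic. It thought the hydride should have a short way to go inside one molecule. It judged that B7-H7 would be weak beside H7-C8. The forecaster expected a cost from the cyclic arrangement at the saddle point and from a boron reluctant to turn trivalent. It reasoned that these effects would roughly balance, and that the cyano group would help a little. The forecaster reasoned that the product should lie below the adduct. It argued that a carbon-hydrogen bond and a strong boron-oxygen bond would repay the bonds lost, and that the charge separation of the adduct would vanish.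

So how high is the climb? Before you answer, fix the convention: the level is ωB97M-V/def2-TZVP//B3LYP-D3(BJ)/def2-SVP in the gas phase and the energies are given in electronic energy, unless something else is named; a barrier is counted from the reactant at its lowest located minimum. The calculation arrives at a 12.6 kcal/mol barrier in electronic energy above the reactant at its lowest located minimum at ωB97M-V/def2-TZVP//B3LYP-D3(BJ)/def2-SVP in the gas phase. The blind forecast of 12.0 kcal/mol for the barrier in electronic energy above the reactant at its lowest located minimum at ωB97M-V/def2-TZVP//B3LYP-D3(BJ)/def2-SVP in the gas phase lies 0.6 kcal/mol under the calculated value and counts as a hit.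

Is that the only number you can call the barrier? Take the kinds of energy one at a time. Zero-point energy brings you to an 11.5 kcal/mol barrier in electronic energy with zero-point energy above the reactant at its lowest located minimum at ωB97M-V/def2-TZVP//B3LYP-D3(BJ)/def2-SVP in the gas phase. The enthalpy of activation is the heat content of the saddle point minus that of the reactant, vibrational energy included. For this step you have an 11.3 kcal/mol barrier in enthalpy above the reactant at its lowest located minimum at ωB97M-V/def2-TZVP//B3LYP-D3(BJ)/def2-SVP in the gas phase. Free energy then gives an 11.7 kcal/mol barrier in free energy (harmonic, 1 atm) above the reactant at its lowest located minimum at ωB97M-V/def2-TZVP//B3LYP-D3(BJ)/def2-SVP in the gas phase. Treat the low modes separately and you read an 11.8 kcal/mol barrier in free energy (low modes after Grimme, 1 atm) above the reactant at its lowest located minimum at ωB97M-V/def2-TZVP//B3LYP-D3(BJ)/def2-SVP in the gas phase. What about the standard state? The harmonic treatment has an 11.7 kcal/mol barrier in free energy (harmonic, 1 M) above the reactant at its lowest located minimum at ωB97M-V/def2-TZVP//B3LYP-D3(BJ)/def2-SVP in the gas phase, and the other treatment has an 11.8 kcal/mol barrier in free energy (low modes after Grimme, 1 M) above the reactant at its lowest located minimum at ωB97M-V/def2-TZVP//B3LYP-D3(BJ)/def2-SVP in the gas phase.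

Where does the count begin? The minimum at the reactant end of the path is a starting point of its own, and from it you get a 12.6 kcal/mol barrier in electronic energy above the minimum at the reactant end of the path at ωB97M-V/def2-TZVP//B3LYP-D3(BJ)/def2-SVP in the gas phase.

Where does the step lead? The path has a -39.9 kcal/mol reaction energy in electronic energy between the minima at the two ends of the path at ωB97M-V/def2-TZVP//B3LYP-D3(BJ)/def2-SVP in the gas phase. Next comes a -39.3 kcal/mol reaction energy in electronic energy between the minima at the two ends of the path at B3LYP-D3(BJ)/def2-SVP in the gas phase. You also find a -40.5 kcal/mol reaction energy in electronic energy between the separate, relaxed molecules of the two sides at ωB97M-V/def2-TZVP//B3LYP-D3(BJ)/def2-SVP in the gas phase. The blind forecast of -38.0 kcal/mol for the reaction energy in electronic energy between the separate, relaxed molecules of the two sides at ωB97M-V/def2-TZVP//B3LYP-D3(BJ)/def2-SVP in the gas phase lies 2.5 kcal/mol over the calculated value.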